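On the left of `COC(=O)[C@@:2]12[C@@](C)(Cl)C[C@@H:1]([CH:9]=[CH:7]1)[O:6][C:8]2=O>>COC(=O)[C:2]1=[CH:7][CH:9]=[CH:1]C[C@]1(C)Cl.O=[C:8]=[O:6]`, C2 carries the ester group and is bonded to C7, to the lactone carbonyl carbon C8 and to the ring carbon that bears a methyl group and a chlorine. C1 carries the ring oxygen O6 and is bonded to a methylene group and to C9, and C9 shares a double bond with C7. O6 and C8 form the bridge between C1 and C2.

The step drawn here, read from left to right, is a retro-Diels-Alder loss of carbon dioxide from the bicyclic adduct of a 2-pyrone and an alkene.

As drawn, C2-C8 and C1-O6 break, C2-C7 and C9-C1 rise to double bonds, C7-C9 drops to a single bond, and O6-C8 rises to a double bond in the carbon dioxide.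

From the structures, the forecaster reasoned that the two sigma bonds would break in a single pericyclic event with one saddle. The forecaster argued that loss of O6 would leave partial positive character on C1, and that the adjacent vinyl group would stabilise it. Breaking C2-C8 should leave electron density on C2 for the ester group to stabilise. The forecaster judged the carbon-oxygen bond to be the more polarised and the weaker one. The forecaster expected C1-O6 to change before C2-C8. The forecaster reasoned that the product would be only a diene and no arene, so the driving force would be smaller. The forecaster guessed a barrier on that reasoning. The forecaster pictured bonds broken in part at the transition state, with the diene forming, and it expected a central transition state.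

Barriers are counted from the minimum at the reactant end of the path; unless something else is named they are given in electronic energy, in the gas phase, at B3LYP-D3(BJ)/def2-SVP. Charges are IAO charges and bond orders are Wiberg bond orders in the IAO basis.

Where does the transition state lie? The transition state comes at 50% of the stretch of the path in which the bonds change. The bonds to look at there are C2-C8 and C1-O6: at 50% of the stretch of the path in which the bonds change the electronic energy at B3LYP-D3(BJ)/def2-SVP in the gas phase is 27.8 kcal/mol above the minimum at the reactant end of the path, with C2-C8 at 1.85 Å (bond order 0.54), C1-O6 at 2.12 Å (0.29). The blind forecast that the transition state would be central holds: judged by how far the bond changes have come at the transition state, 53% on average (under 40% early, over 60% late), the transition state is central; the per cent of the stretch says where it lies on the way, which is another measure.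

How high is the climb? The calculation gives a 34.8 kcal/mol barrier in electronic energy above the minimum at the reactant end of the path at ωB97M-V/def2-TZVP//B3LYP-D3(BJ)/def2-SVP in the gas phase. The profile followed here has a 27.8 kcal/mol barrier in electronic energy above the minimum at the reactant end of the path at B3LYP-D3(BJ)/def2-SVP in the gas phase. The blind forecast of 30.0 kcal/mol for the barrier in electronic energy above the minimum at the reactant end of the path at B3LYP-D3(BJ)/def2-SVP in the gas phase lies 2.2 kcal/mol over the calculated value.

Do the bonds change together or one after the other? The blind forecast that C1-O6 would change before C2-C8 along the path holds: along the path C1-O6 changes before C2-C8. The forecast that the path would run in one stage holds: along the path the bonds change in one stage. In the timing of each bond, C1-O6 is half changed at 38% of the stretch of the path in which the bonds change, and C2-C8 is half changed at 56% of that stretch.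

Then the atoms to look at are C2, C8, C1 and O6: at 100% of the stretch of the path in which the bonds change the electronic energy at B3LYP-D3(BJ)/def2-SVP in the gas phase is 5.0 kcal/mol above the minimum at the reactant end of the path, with C2-C8 at 2.41 Å (bond order 0.07), C1-O6 at 2.48 Å (0.02). At 100% of that stretch the path is not yet at its end: the energy there lies 21.7 kcal/mol above the minimum at the product end of the path. The whole step has a -16.7 kcal/mol reaction energy in electronic energy between the minima at the two ends of the path at B3LYP-D3(BJ)/def2-SVP in the gas phase.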